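Here is the step on the board, so read the bonds off it with me: `O[C@H]1CCN(C[CH:5]=[CH2:9])C[C@H]1N1CCN(c2ccccc2)CC1.C1CCC([C:4]#[N+:7][O-:1])CC1>>O[C@H]1CCN(C[C@@H:5]2[CH2:9][C:4](C3CCCCC3)=[N:7][O:1]2)C[C@H]1N1CCN(c2ccccc2)CC1`. What do you have to make? C9-C4 and C5-O1. What else changes in the drawing? C9-C5 drops to a single bond, and C4-N7 drops to a double bond. N7-O1 is drawn as a single bond on both sides. The product carries a new five-membered ring. The reaction is a cycloaddition of a nitrile oxide to a terminal alkene.

Now look at what sits on the reacting atoms. C9 is a terminal methylene carbon. C5 bears one hydrogen and a methylene group, and that group links C5 to a ring nitrogen. This ring is six-membered and also bears a hydroxyl group and a piperazine ring with a phenyl group on it. On the other partner, C4 carries the cyclohexyl group, and N7 joins C4 to O1, with a formal plus on N7 and a formal minus on O1. The energies and geometries were computed with OrbMol v2, which is a neural network potential. The potential was built to copy ωB97M-V with def2-TZVPD. Geometries and energies both carry a correction from a small network trained on like steps at the potential's target DFT level.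

How long are the new bonds at the saddle point? The computed structure shows lengths of 2.13 Å for C9-C4 and 2.28 Å for C5-O1 in the transition state. Set that beside the product side, which has C9-C4 measuring 1.51 Å at the path's product end and C5-O1 measuring 1.44 Å at the product end of the path.

For what comes next, the charges and the Wiberg bond orders are from GFN2-xTB. Which of the two new bonds has come further? The computed values are C9-C4 with a bond order of 0.29 in the transition structure and C5-O1 with a bond order of 0.20. And the bonds inside each partner? There you find C9-C5 with a bond order of 1.67, C4-N7 with a bond order of 2.10 and N7-O1 with a bond order of 1.34.

Which partner gives up charge? The substrate has given up electron density at the transition state, and the cyclohexyl nitrile oxide has taken up electron density at the saddle point.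

Now to the energies: gas-phase electronic energy is meant, counted from the partners' complex. How high is the climb? The calculation yields an activation barrier of 16.4 kcal/mol. And where does the step finish? It closes with a -43.4 kcal/mol reaction energy, between the minima at either end. The barrier starts from one arrangement and conformer of the partners, and a lower one is not ruled out.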